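`O=[C:4]=[CH:7]Cl.CC(C)(C)C[CH:5]=[O:3]`

To get from the left of this drawing to the right, C7-C5 has to form, C4-O3 has to form, C7-C4 drops to a single bond and C5-O3 drops to a single bond: `O=[C:4]=[CH:7]Cl.CC(C)(C)C[CH:5]=[O:3]>>CC(C)(C)C[C@H:5]1[C@@H:7](Cl)[C:4](=O)[O:3]1`. The step drawn here, read from left to right, is a [2+2] cycloaddition of a ketene with a carbonyl compound to a beta-lactone.

The ketene, `O=[C:4]=[CH:7]Cl`, is chloroketene. Its oxygen is double-bonded to C4, C4 is double-bonded to C7, and C7 carries one chlorine and one hydrogen. C4 carries no hydrogen at all. The carbonyl compound, `CC(C)(C)C[CH:5]=[O:3]`, is an aldehyde. Its C5 carries one hydrogen and is double-bonded to O3, and the remaining substituent on C5 is a methylene group bearing a tert-butyl group. That methylene stands between C5 and the tert-butyl group, and the reacting carbon carries no branching of its own.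

Nothing leaves in this step: every atom of both molecules ends up in the one product, and no bond is drawn as broken outright. The pairing is carbon to carbon and carbon to oxygen: C7 of the ketene bonds to C5 of the aldehyde, and C4 of the ketene bonds to O3 of the aldehyde. The oxygen already on C4 takes no part in the new bonds and stays a carbonyl oxygen.

The product, `CC(C)(C)C[C@H:5]1[C@@H:7](Cl)[C:4](=O)[O:3]1`, has a new four-membered ring made of C4, C7, C5 and O3. C4 is now the lactone carbonyl carbon, C7 bears the chlorine and a hydrogen, C5 bears a hydrogen and the side chain, and O3 is the ring oxygen. C5 and C7 are both stereocentres as drawn.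

Counted from the separated molecules: electronic energies, gas phase, geometries from B3LYP-D3(BJ)/def2-SVP throughout. From B3LYP/def2-SVP to B3LYP-D3(BJ)/def2-SVP this step's barrier goes from 18.1 kcal/mol to 12.6 kcal/mol: by -5.5 kcal/mol. Its class, 357 steps computed alike, has a median of -5.8 kcal/mol for that change, with eight of ten from -7.6 kcal/mol to -4.4 kcal/mol: this step lies inside that span. What to allow for on a next step of this class computed alike: 1.8 kcal/mol around the barrier at B3LYP/def2-SVP with the class's median added, as in eight of ten or more of these steps. For this step the sum is 12.3 kcal/mol and the barrier at B3LYP-D3(BJ)/def2-SVP 12.6 kcal/mol: 0.3 kcal/mol apart, within the allowance.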